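How high is the barrier for `C[C:6]#[C:3]C.C[NH:9][CH:8]=O>>C/[C:6](=[C:3](\C)[NH:9]C)[CH:8]=O`, and how much does that number depend on the level of theory?

Let us begin with the bonds. C8-C6 and N9-C3 are the new bonds, and N9-C8 breaks. C6-C3, a triple bond in `C[C:6]#[C:3]C`, stands as a double bond in `C[NH:9]/[C:3](C)=[C:6](/C)[CH:8]=O`. Now read the same change through the atoms. In `C[NH:9][CH:8]=O`, the nitrogen N9 carries a methyl group and a hydrogen and is bonded to the formyl carbon C8. In the product, C8 is bonded to C6 and N9 is bonded to C3, and each of those two carbons keeps its methyl group. The two former alkyne carbons now stand between the formyl carbon and the nitrogen.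

At the saddle point, the reacting atoms C3, C6, C8 and N9 form a ring of four atoms. That saddle point and the minima on both sides were optimised at B3LYP-D3(BJ)/def2-SVP, and every other level here is a single point on those structures.

Three questions are open. What does the dispersion term contribute to the barrier? What does going to each of the other levels do to it? And how high is the barrier at each level?

For the energies ahead, unless something else is named, an energy here is an electronic energy at B3LYP-D3(BJ)/def2-SVP in the gas phase, and a barrier is counted from the separated molecules. Take the shifts first, and the barriers after them. At B3LYP-D3(BJ)/def2-SVP, in electronic energy, the D3(BJ) dispersion term lowers the barrier, counted from the separated molecules, by 6.6 kcal/mol. Next comes a single point on the same structures. In electronic energy in the gas phase, the change from B3LYP-D3(BJ)/def2-SVP to M06-2X/def2-TZVP//B3LYP-D3(BJ)/def2-SVP raises the barrier, counted from the separated molecules, by 5.7 kcal/mol. The same question goes to another single point on those structures. In electronic energy in the gas phase, the change from B3LYP-D3(BJ)/def2-SVP to ωB97M-V/def2-TZVP//B3LYP-D3(BJ)/def2-SVP raises the barrier, counted from the separated molecules, by 3.5 kcal/mol.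

Now come the barriers themselves, in the same order of levels, with the geometry's own level at the head of the list. Keeping the structures of the saddle point and of the minima on both sides as B3LYP-D3(BJ)/def2-SVP gave them, the barrier in electronic energy above the separated molecules in the gas phase is 50.2 kcal/mol at B3LYP-D3(BJ)/def2-SVP, 56.8 kcal/mol at B3LYP/def2-SVP, 55.8 kcal/mol at M06-2X/def2-TZVP and 53.7 kcal/mol at ωB97M-V/def2-TZVP.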